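In `O=C(c1cc[c:7]([C:9](=O)[N:4]=[N+:1]=[N-:6])cc1)C(F)(F)F>>[N:6]#[N:1].O=C(c1cc[c:7]([N:4]=[C:9]=O)cc1)C(F)(F)F`, the bonds to be made and broken are these: C7-N4 forms, while C7-C9 and N4-N1 break. The step drawn here, read from left to right, is a Curtius rearrangement.

The starting molecule, `[N-:6]=[N+:1]=[N:4][C:9](=O)[c:7]1ccc(C(=O)C(F)(F)F)cc1`, is an acyl azide. Its carbonyl carbon, C9, holds a doubly bonded oxygen, the aromatic ring carbon C7 and the azide chain through N4. That chain runs N4, N1, N6, with the formal positive charge drawn on N1 and the formal negative charge on N6. The right-hand side shows two molecules: dinitrogen, `N#N`, and the isocyanate `O=C=Nc1ccc(C(=O)C(F)(F)F)cc1`.

Following the atoms through the step gives its whole account. In the reactant C7 is bonded to C9; in the isocyanate C7 is bonded to N4. The aromatic ring thus exchanges a carbon partner for a nitrogen partner. N4-N1 breaks, and the pair N1 and N6 departs as dinitrogen, in which N1-N6 rises to a triple bond. C9-N4 rises to a double bond. C9 keeps its oxygen, and in the product it stands between N4 and that oxygen, with a double bond to each. The formal charges of the azide chain have disappeared from the drawn products.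

The benzene ring of the reactant carries two substituents, para to one another. One is the acyl azide group. The other is a trifluoroacetyl group: a ketone carbonyl attached to the ring on one side and to a trifluoromethyl group on the other. The ring carbon that carries this group lies opposite C7, and the group reappears unaltered in the isocyanate. C7 itself is flanked by two ring carbons that each carry a hydrogen. Among the reacting atoms C7, C9, N4, N1 and N6, none bears a hydrogen. N4 is bonded to C9 and N1 alone in the reactant, and N6 is the terminal atom of the chain.

At B3LYP-D3(BJ)/def2-SVP in the gas phase: electronic energies, counted from the minimum at the reactant end of the path; a bond's progress is the share made of its change in Wiberg bond order between the path's two ends. This step's barrier is 40.9 kcal/mol and its reaction energy -48.3 kcal/mol. At the saddle point C7-N4 measures 2.11 Å (bond order 0.18), C7-C9 measures 1.56 Å (bond order 0.79) and N4-N1 measures 1.78 Å (bond order 0.50). The 165 steps of its class, computed alike, have a median of 35% for how far the three forming and breaking bonds have come at the saddle point, and eight of ten lie between 33% and 36%; here it is 34% on the mean: this step lies at the lower edge of that span, within a point of its end. Of these steps the half with a reaction energy of -47.7 kcal/mol or under has its saddle points at a median of 35%, the other half at 35%: within a point of each other: in this class the two halves do not part; this step is of the more downhill half. The 87 classes computed alike, cut in three by their median reaction energies: in the most downhill third (-107.9 kcal/mol to -31.5 kcal/mol) the classes' saddle points lie at a median of 27%, in the middle third at 39%, in the third at the uphill end (-9.5 kcal/mol to +39.7 kcal/mol) at 51%; this step's class, at -47.7 kcal/mol, is of the first third; for related steps textbooks know this direction, the more downhill the earlier the saddle point, as the Hammond postulate. Eight of ten or more of the steps of this step's class keep within 2 points of its median; allow for as much on a next step of the class. With the geometries unchanged, a better level, ωB97M-V/def2-TZVP, gives this step a barrier of 31.7 kcal/mol and a reaction energy of -56.2 kcal/mol. At ωB97M-V/def2-TZVP the median reaction energy for this step's class would be about -56 kcal/mol in place of -47.7 kcal/mol.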